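The frontier orbitals come first, and they belong to two molecules: partner A is `COC(=O)[C:5]#[N+:7][S-:9]`, which bears C5, N7 and S9, and partner B is `COC(=O)[C:3](=[O:8])C1CC1`, which bears C3 and O8. Partner A has the HOMO of partner A at -6.5 eV at B3LYP-D3(BJ)/def2-SVP and the LUMO of partner A at -2.4 eV at B3LYP-D3(BJ)/def2-SVP. Partner B has the HOMO of partner B at -7.0 eV at B3LYP-D3(BJ)/def2-SVP and the LUMO of partner B at -2.1 eV at B3LYP-D3(BJ)/def2-SVP. Which way across can electrons run between them? Taking the two crossed pairs of orbitals, the gap from the HOMO of partner A to the LUMO of partner B at B3LYP-D3(BJ)/def2-SVP, 4.5 eV, and the gap from the HOMO of partner B to the LUMO of partner A at B3LYP-D3(BJ)/def2-SVP, 4.6 eV, are about the same.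

The step as drawn is `COC(=O)[C:5]#[N+:7][S-:9].COC(=O)[C:3](C1CC1)=[O:8]>>COC(=O)[C:5]1=[N:7][S:9][O:8][C@@:3]1(C(=O)OC)C1CC1`. As drawn, from left to right, this step is a 1,3-dipolar cycloaddition of a nitrile sulfide to a carbonyl group. This way round is one of two ways in which these two partners could add; calculation alone does not settle which way such partners take in an experiment.

What must change in the structures? In partner A, C5 carries an ester group and is triply bonded to N7, which bears the positive charge and is bonded to S9, which bears the negative one. In partner B, C3 carries an ester group and a cyclopropyl group and is doubly bonded to O8. C5-C3 and S9-O8 are the new bonds. C3-O8 drops to a single bond, and C5-N7 is drawn double in the product. The product holds a five-membered ring.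

Does the path stop at an intermediate on the way to that ring? The path runs in one stage, over a saddle point with a single imaginary frequency of 445i cm-1.

How long are the new bonds at that point? The optimised structure has lengths of 1.97 Å for C5-C3 and 2.33 Å for S9-O8 at the transition state. The product end of the path has C5-C3 measuring 1.54 Å at the product end of the path and S9-O8 measuring 1.72 Å.

How far has each bond come? The bond orders are of Wiberg's kind, in the IAO basis and the charges are IAO charges, at B3LYP-D3(BJ)/def2-SVP. The saddle point carries a bond order of 0.44 for C5-C3 at the transition state and a bond order of 0.33 for S9-O8. The two drawn multiple bonds stand at a bond order of 2.00 for C5-N7 and a bond order of 1.43 for C3-O8. In terms of progress, C5-C3 has covered 47% of the way to its product bond order, and S9-O8 has covered 39% of the way to its product bond order.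

Where between the two ends does this structure lie? The saddle point is central, with a synchronicity of 0.91 at the transition state.

Which partner has given electrons by then? Partner A has given up 0.23 e of charge at the transition state, and partner B has taken up 0.23 e of charge at the transition state.

Now the energies. Energies are given in electronic energy at ωB97M-V/def2-TZVP//B3LYP-D3(BJ)/def2-SVP in the gas phase and a barrier is counted from the complex of the two partners, unless something else is named. What does it cost to bend both partners into shape, and what do they return? In the calculation, the 25.4 kcal/mol of electronic energy to distort partner A, the 12.1 kcal/mol of electronic energy to distort partner B and the electronic interaction energy of -27.2 kcal/mol between them add up to the barrier of 10.3 kcal/mol in electronic energy above the separated molecules at B3LYP-D3(BJ)/def2-SVP in the gas phase.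

How high is the climb for the assembled pair? The calculation gives a 19.8 kcal/mol barrier at ωB97M-V/def2-TZVP//B3LYP-D3(BJ)/def2-SVP in the gas phase, in electronic energy, above the complex of the two partners.

And where does the step end? Beyond the saddle point comes the ring, with a -22.0 kcal/mol reaction energy at ωB97M-V/def2-TZVP//B3LYP-D3(BJ)/def2-SVP in the gas phase, in electronic energy, between the minima at the two ends of the path.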